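`[N-:2]=[N+:3]=[O:6].c1ccc(CC[C:1]#[CH:4])cc1`

Five atoms make up the ring in which the bonds change: C1, C4, O6, N3 and N2. The reaction as drawn carries them as labels: `[N-:2]=[N+:3]=[O:6].c1ccc(CC[C:1]#[CH:4])cc1>>c1ccc(CC[c:1]2[n:2][n:3][o:6][cH:4]2)cc1`.

The step drawn here, read from left to right, is a 1,3-dipolar cycloaddition of nitrous oxide to an alkyne.

On the left stand two molecules. In `[N-:2]=[N+:3]=[O:6]` the three atoms run in a chain, N2, N3, O6, with N3 in the middle; N2 carries the formal negative charge and N3 the formal positive one. In `[CH:4]#[C:1]CCc1ccccc1` the triple bond lies at the end of a chain: C4 bears a hydrogen, and C1 bears two methylene groups that end in a phenyl ring. On the right stands `c1ccc(CC[c:1]2[cH:4][o:6][n:3][n:2]2)cc1`, where C1, N2, N3, O6 and C4 are joined in a ring, with the hydrogen still on C4 and the same chain on C1.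

Two bonds form, O6-C4 and N2-C1, and each joins an end of the three-atom chain to an end of the triple bond. O6-N3 and N3-N2 are drawn double on the left and C4-C1 triple; on the right each lies in the ring. Three things stay open: where the transition state lies, how high it stands, and how far the forming bonds have come there.

Unless something else is named, an energy here is an electronic energy at B3LYP-D3(BJ)/def2-SVP in the gas phase and a barrier is counted from the complex of the two partners. The bond orders are of Wiberg's kind, in the IAO basis and the charges are IAO charges. How far apart do O6 and C4 stand, and N2 and C1, near the start of the stretch in which the bonds change? 5% into the stretch of the path in which the bonds change, the electronic energy at B3LYP-D3(BJ)/def2-SVP in the gas phase stands at 20.2 kcal/mol above the complex of the two partners; O6-C4 is 2.37 Å long (bond order 0.08), N2-C1 is 2.37 Å long (0.09).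

Where on this path does the transition state lie? The transition state comes at 34% of the stretch of the path in which the bonds change.

How high is that saddle point? The calculation gives a 29.9 kcal/mol barrier at B3LYP-D3(BJ)/def2-SVP in the gas phase, in electronic energy, above the complex of the two partners. Beside it stands a 33.6 kcal/mol barrier at ωB97M-V/def2-TZVP//B3LYP-D3(BJ)/def2-SVP in the gas phase, in electronic energy, above the complex of the two partners.

How far have the two forming bonds come there? Early or late is judged here by the bond orders: on average the two forming bonds have come 28% of their way at the transition state (early under 40%, late over 60%), which makes it early; the place on the way, in per cent of the stretch, is a second measure. The path runs in one stage.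

And what do O6-C4 and N2-C1 look like beyond the saddle point? 73% into the stretch of the path in which the bonds change, the electronic energy at B3LYP-D3(BJ)/def2-SVP in the gas phase stands at 1.2 kcal/mol above the complex of the two partners; O6-C4 is 1.72 Å long (bond order 0.81), N2-C1 is 1.62 Å long (0.92). The path goes on beyond the point at 73% of that stretch: the energy there is still 38.6 kcal/mol above the minimum at the product end of the path. The step as drawn carries a reaction energy of -37.4 kcal/mol at B3LYP-D3(BJ)/def2-SVP in the gas phase, in electronic energy, between the minima at the two ends of the path.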